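Start with the groups on the reacting atoms in the drawing: `CCC=[C:6]=[O:7].CO[CH:3]=[C:1]=O>>CC/C=[C:6]1\[O:7][C:1](=O)[C@@H:3]1OC`. The step drawn here, read from left to right, is a [2+2] cycloaddition of two ketenes to a 4-alkylidene beta-lactone (the diketene type).

The left-hand molecule, `CCC=[C:6]=[O:7]`, is ethylketene. Its end carbon bears an ethyl group and a hydrogen, and a double bond joins that carbon to C6, which carries O7 as its double-bonded oxygen. The ethyl-bearing carbon has no label: it stands next to the reacting atoms, one atom out from C6. The right-hand molecule, `CO[CH:3]=[C:1]=O`, is methoxyketene. Here C3 bears a methoxy group, attached through its oxygen, and a hydrogen, and a double bond joins C3 to C1, which holds its own double-bonded oxygen. The methoxy oxygen sits directly on a reacting atom.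

Two bonds form, and each runs between the two molecules. C3-C6 is a new carbon-carbon bond, from the methoxy-bearing carbon of one ketene to the middle carbon of the other. C1-O7 is a new carbon-oxygen bond, from the middle carbon of methoxyketene to the oxygen of ethylketene. Within methoxyketene, C3-C1 drops to a single bond. Within ethylketene, C6-O7 drops to a single bond. The double bond from C6 to the ethyl-bearing carbon stands on both sides of the arrow, as does the double bond from C1 to its own oxygen.

The product, `CC/C=[C:6]1\[O:7][C:1](=O)[C@@H:3]1OC`, has a new four-membered ring of C3, C6, O7 and C1. C1 is now the lactone carbonyl carbon, C6 bears the alkylidene double bond outside the ring, and C3 keeps its methoxy group and hydrogen.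

Barriers from the separated molecules, in electronic energy, in the gas phase, on geometries optimised at B3LYP-D3(BJ)/def2-SVP. From M06-2X/def2-TZVP to ωB97M-V/def2-TZVP this step's barrier goes from 15.5 kcal/mol to 14.7 kcal/mol: by -0.8 kcal/mol. Its class, 266 steps computed alike, has a median of -0.9 kcal/mol for that change, with eight of ten from -1.8 kcal/mol to -0.3 kcal/mol: this step lies inside that span. For a next step of this class computed alike: add the class's median to the barrier at M06-2X/def2-TZVP and allow for 0.9 kcal/mol: so near the sum came to the barrier at ωB97M-V/def2-TZVP in eight of ten or more of these steps. For this step too the sum came within the allowance: 14.6 kcal/mol, 0.1 kcal/mol from its barrier at ωB97M-V/def2-TZVP.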